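`COC(=O)C[N+:4](=[CH2:9])[O-:1].Fc1ccc([C:2]#[CH:8])cc1`

Reacting atoms first. In the nitrone, N4 carries O1 and the methylene end C9, plus one group that changes from member to member. In the alkyne, C2 carries the fluorophenyl ring and C8 carries hydrogen. That alkyne is the same in all four members. The reaction as drawn for the (methoxycarbonyl)methyl member: `COC(=O)C[N+:4](=[CH2:9])[O-:1].Fc1ccc([C:2]#[CH:8])cc1>>COC(=O)C[N:4]1[CH2:9][CH:8]=[C:2](c2ccc(F)cc2)[O:1]1`.

Two bonds form, C9-C8 and O1-C2, and O1, N4, C9, C8 and C2 make a ring of five atoms at the transition state. C9-N4 drops to a single bond, and the triple bond of the alkyne ends as the double bond of the ring.

Now what varies. The group sits on N4, and N4 is bonded to O1 and C9, so the change lies one atom away from O1 and C9. Two members attach through a methylene: the (methoxycarbonyl)methyl member `[CH2:9]=[N+:4]([O-:1])CC(=O)OC` and the allyl member `C=CC[N+:4](=[CH2:9])[O-:1]`. In the first the methylene continues to an ester, in the second to a carbon-carbon double bond. The other two attach through a ring carbon: the cyclopropyl member `[CH2:9]=[N+:4]([O-:1])C1CC1` has a three-membered ring on N4, and the phenyl member `C=[N+]([O-])c1ccccc1` has a benzene ring there.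

The forecaster reasoned that the group on N4 would set the barrier through the energy and frontier orbitals of the nitrone. The forecaster reasoned that the phenyl ring would lose its conjugation with the nitrone as N4 became tetrahedral. It reasoned that the ring would also lower the occupied orbital that would have to donate into the alkyne. The ester of the (methoxycarbonyl)methyl group should withdraw density through the methylene and should leave the dipole a little less reactive. The allyl group should serve as the unperturbed reference. The forecaster thought that the cyclopropyl group would push density into the nitrone and make it the most nucleophilic dipole of the four. The forecaster expected that the barriers would rise from the cyclopropyl member through the allyl member and the (methoxycarbonyl)methyl member to the phenyl member.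

Time for energies. Energies are given in electronic energy at ωB97M-V/def2-TZVP//B3LYP-D3(BJ)/def2-SVP in the gas phase and a barrier is counted from the separated molecules, unless something else is named. The blind forecast that the barriers would rise in the order the cyclopropyl member, the allyl member, the (methoxycarbonyl)methyl member and the phenyl member does not hold: in rising order of the barrier in electronic energy above the separated molecules at ωB97M-V/def2-TZVP//B3LYP-D3(BJ)/def2-SVP in the gas phase: the phenyl member, 9.1 kcal/mol, and the (methoxycarbonyl)methyl member, 9.4 kcal/mol, about the same; the allyl member, 12.6 kcal/mol, and the cyclopropyl member, 12.8 kcal/mol, about the same. The four values cover a range of 3.7 kcal/mol between the lowest and the highest value of the barrier in electronic energy above the separated molecules at ωB97M-V/def2-TZVP//B3LYP-D3(BJ)/def2-SVP in the gas phase in the series.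

Now the reaction energies. In rising order of the reaction energy in electronic energy between the separate, relaxed molecules of the two sides at ωB97M-V/def2-TZVP//B3LYP-D3(BJ)/def2-SVP in the gas phase: the (methoxycarbonyl)methyl member, -55.8 kcal/mol; the phenyl member, -54.3 kcal/mol; the allyl member, -52.4 kcal/mol, and the cyclopropyl member, -52.4 kcal/mol, about the same. Does the reaction energy go along with the barrier here? Among the four members, in every pair that differs in both, the lower barrier in electronic energy above the separated molecules at ωB97M-V/def2-TZVP//B3LYP-D3(BJ)/def2-SVP in the gas phase goes with the lower reaction energy between the separate, relaxed molecules of the two sides.

On to the transition state. The bond orders are of Wiberg's kind, in the IAO basis, at B3LYP-D3(BJ)/def2-SVP. In the two members with a methylene on N4, the two forming bonds have made 29% of their change in bond order on average at the transition state of the (methoxycarbonyl)methyl member, and the two forming bonds have made 30% of their change in bond order on average at the transition state of the allyl member. In the two members with a ring carbon on N4, the two forming bonds have made 31% of their change in bond order on average at the transition state of the cyclopropyl member, and the two forming bonds have made 27% of their change in bond order on average at the transition state of the phenyl member. The transition state is early in all four members.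

Lengths at the saddle point, one bond at a time. For C9-C8, in rising order of the length of C9-C8 at the transition state: the cyclopropyl member, 2.09 Å; the allyl member, 2.15 Å, and the (methoxycarbonyl)methyl member, 2.16 Å, and the phenyl member, 2.18 Å, about the same. For O1-C2, in rising order of the length of O1-C2 at the transition state: the allyl member, 2.24 Å; the (methoxycarbonyl)methyl member, 2.28 Å, and the cyclopropyl member, 2.29 Å, and the phenyl member, 2.29 Å, about the same. How evenly do the two forming bonds change? In rising order of the synchronicity at the transition state: the cyclopropyl member, 0.73; the phenyl member, 0.79, and the (methoxycarbonyl)methyl member, 0.81, and the allyl member, 0.81, about the same. Cyclopropyl gets its own note: at the transition state of the cyclopropyl member, O1-C2 is less advanced than C9-C8.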